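`Clc1ccc([N:8]=[N+:4]=[N-:7])cc1.C[C:3]1=[C:9](C)C(=O)OC1=O`

Look at what sits on the atoms that are going to react, and take each partner in turn. In one partner, a chain of three nitrogens, N8, N4 and N7, hangs on a benzene ring that carries a chlorine at the opposite position. N8 is the atom bonded to that ring, N4 in the middle has the formal plus charge, and N7 at the outer end has the formal minus charge. In the other partner, C3 and C9 are joined by a double bond, and each of them bears one methyl group and one carbonyl carbon. Those two carbonyl carbons are linked through an oxygen, and that closes a ring of five atoms. C3 and C9 carry the same groups as drawn; N8 and N7 do not.

Here is the step as drawn, with labels on the reacting atoms: `Clc1ccc([N:8]=[N+:4]=[N-:7])cc1.C[C:3]1=[C:9](C)C(=O)OC1=O>>C[C@@:3]12C(=O)OC(=O)[C@:9]1(C)[N:7]=[N:4][N:8]2c1ccc(Cl)cc1`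

The step drawn here, read from left to right, is a 1,3-dipolar cycloaddition of an azide to an alkene.

Now read the two sides against each other. On the right, N8 is bonded to C3 and N7 to C9, so two bonds form: N8-C3 and N7-C9. C3-C9 drops to a single bond, and N8-N4 drops to a single bond as well. The three nitrogens and the two alkene carbons now make up a new ring of five atoms, and you can see that the old ring is still there beside it.

You need two conventions at this point. The bond orders are of Wiberg's kind, in the IAO basis. Also, energies are given in electronic energy at B3LYP-D3(BJ)/def2-SVP in the gas phase and a barrier is counted from the complex of the two partners, unless something else is named.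

Keep your eye on the pairs N8-C3 and N7-C9. 2% into the stretch of the path in which the bonds change, the electronic energy at B3LYP-D3(BJ)/def2-SVP in the gas phase stands at 11.2 kcal/mol above the complex of the two partners; N8-C3 is 2.51 Å long (bond order 0.05), N7-C9 is 2.57 Å long (0.05).

Where does the transition state lie? 49% of the stretch of the path in which the bonds change lies before the transition state. How far have the two forming bonds come there? The two forming bonds have made 41% of their change in bond order at the transition state, on average: by that measure (under 40% early, over 60% late) it is central; where it lies on the way, in per cent of the stretch, is another measure. And how high is it? The calculation gives you a barrier of 23.5 kcal/mol in electronic energy above the complex of the two partners at B3LYP-D3(BJ)/def2-SVP in the gas phase. Beside it stands a barrier of 26.7 kcal/mol in electronic energy above the complex of the two partners at ωB97M-V/def2-TZVP//B3LYP-D3(BJ)/def2-SVP in the gas phase. In the calculation, the path runs in one stage.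

Now cross to the other side of the transition state and look again at N8-C3 and N7-C9. 96% into the stretch of the path in which the bonds change, the electronic energy at B3LYP-D3(BJ)/def2-SVP in the gas phase stands at 2.1 kcal/mol above the complex of the two partners; N8-C3 is 1.61 Å long (bond order 0.84), N7-C9 is 1.56 Å long (0.90). From the point at 96% of that stretch the energy has 7.0 kcal/mol yet to fall to the minimum at the product end of the path. You end with a reaction energy of -4.9 kcal/mol in electronic energy between the minima at the two ends of the path at B3LYP-D3(BJ)/def2-SVP in the gas phase.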